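`C/[CH:9]=[CH:5]/[CH:6]=[CH:3]/CO.c1coc([CH:2]=[O:7])n1`

What stays the same in both reactions? The diene, `C/[CH:9]=[CH:5]/[CH:6]=[CH:3]/CO`, is one partner each time, and the other partner is always an aldehyde, with its carbon labelled C2 and its oxygen labelled O7. Here is one case, with the oxazol-2-yl group on C2: `C/[CH:9]=[CH:5]/[CH:6]=[CH:3]/CO.c1coc([CH:2]=[O:7])n1>>C[C@H:9]1[CH:5]=[CH:6][C@@H:3](CO)[O:7][C@H:2]1c1ncco1`. And here is the other, with the difluoromethyl group on C2: `C/[CH:9]=[CH:5]/[CH:6]=[CH:3]/CO.FC(F)[CH:2]=[O:7]>>C[C@H:9]1[CH:5]=[CH:6][C@@H:3](CO)[O:7][C@H:2]1C(F)F`. You can read the main changes straight off the drawings: in both, C9-C2 forms, C3-O7 forms, and a ring of six atoms closes.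

Where does the change sit? Right on C2, an atom that gains a bond. What does swapping that group do to the barrier? And which new bond responds at the transition state, C9-C2 or C3-O7?

Let's fix the terms for the energies: unless the sentence names something else, read every energy as electronic energy at ωB97M-V/def2-TZVP on geometries from B3LYP-D3(BJ)/def2-SVP in the gas phase and every barrier as measured from the separated molecules. Now the barrier itself. In the calculation, from the difluoromethyl member to the oxazol-2-yl member the barrier in electronic energy above the separated molecules at ωB97M-V/def2-TZVP//B3LYP-D3(BJ)/def2-SVP in the gas phase goes up by 1.7 kcal/mol, from 15.2 kcal/mol to 16.9 kcal/mol.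

You need one more convention for the transition states. The bond orders are of Wiberg's kind, in the IAO basis and the charges are IAO charges, at B3LYP-D3(BJ)/def2-SVP.

Start with the new bond at the carbon carrying the group, C9-C2. The optimised structures have C9-C2 measuring 2.07 Å at the transition state of the oxazol-2-yl member and C9-C2 measuring 2.04 Å at the transition state of the difluoromethyl member. Now turn to the other new bond. C3-O7 at the transition state of the oxazol-2-yl member, 2.00 Å, is shorter than that bond at the transition state of the difluoromethyl member, 2.10 Å.

Which of the two new bonds has come further in the difluoromethyl member? C9-C2 is further along than C3-O7 at the transition state of the difluoromethyl member. And where does each transition state sit on its path? The transition state of the difluoromethyl member is early, while the transition state of the oxazol-2-yl member is central.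

What about the charges on the reacting atoms? The two members are about the same in the charge on C9, the charge on C3, the charge on C2 and the charge on O7, all at the transition state.

Where does each step end? The reaction energy in electronic energy between the separate, relaxed molecules of the two sides at ωB97M-V/def2-TZVP//B3LYP-D3(BJ)/def2-SVP in the gas phase for the difluoromethyl member, -35.5 kcal/mol, is lower than that for the oxazol-2-yl member, -28.5 kcal/mol.

You have one more pair of barriers to set beside the pair you have already seen. The barrier in electronic energy above the separated molecules at B3LYP-D3(BJ)/def2-SVP in the gas phase for the oxazol-2-yl member, 11.7 kcal/mol, is higher than that for the difluoromethyl member, 8.7 kcal/mol.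

And the C3-O7 distance at the transition state, does it go along with the barrier here?

In this pair the lower barrier in electronic energy above the separated molecules at ωB97M-V/def2-TZVP//B3LYP-D3(BJ)/def2-SVP in the gas phase goes with the longer C3-O7 distance at the transition state.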